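Question: for the addition of `[O-:7][N+:8]#[C:2]Br` to `[CH2:5]=[CH:1]C(=O)C(C)C`, how high is the barrier at each of four levels of theory when all of them use one set of optimised structures?

Answer. The bonds change within a ring of five atoms at the saddle point: C2, N8 and O7 come from the bromine-bearing molecule, C1 and C5 from the enone. The labelled reaction is `Br[C:2]#[N+:8][O-:7].CC(C)C(=O)[CH:1]=[CH2:5]>>CC(C)C(=O)[C@@H:1]1[O:7][N:8]=[C:2](Br)[CH2:5]1`. Read off the drawn structures, two bonds form. C2-C5 forms between the carbon that carries bromine and the methylene end of the alkene. O7-C1 forms between the oxide oxygen and the alkene carbon that carries the isopropyl ketone group. Within the same step, C2-N8 drops from a triple to a double bond, and C5-C1 drops to a single bond. The product `CC(C)C(=O)[C@H:1]1[CH2:5][C:2](Br)=[N:8][O:7]1` holds these atoms in a five-membered ring as drawn, with the ketone group on C1 and bromine still on C2. The enone reacts in its s-cis shape.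

The saddle point and the minima on both sides were optimised at B3LYP-D3(BJ)/def2-SVP in the gas phase; each of the three remaining levels enters as a single point on those structures. Two things are open. By how much does each of these levels shift the barrier away from the value of the geometry's own level? And what does the barrier then amount to at each of them?

A convention is needed before any energy: unless something else is named, an energy here is an electronic energy at B3LYP-D3(BJ)/def2-SVP in the gas phase, and a barrier is counted from the separated molecules.

The shifts are taken in the order of the levels' names. For the step at hand, set against B3LYP-D3(BJ)/def2-SVP, M06-2X/def2-TZVP//B3LYP-D3(BJ)/def2-SVP raises the barrier, counted from the separated molecules, by 7.5 kcal/mol, both in electronic energy in the gas phase. Turning to the next level, set against B3LYP-D3(BJ)/def2-SVP, PBE0-D3(BJ)/def2-TZVP//B3LYP-D3(BJ)/def2-SVP raises the barrier, counted from the separated molecules, by 2.2 kcal/mol, both in electronic energy in the gas phase. For the third of them, set against B3LYP-D3(BJ)/def2-SVP, ωB97X-D/def2-SVP//B3LYP-D3(BJ)/def2-SVP raises the barrier, counted from the separated molecules, by 4.7 kcal/mol, both in electronic energy in the gas phase.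

Now the barriers themselves, in the same order, beginning with the geometry's own level. There the calculation finds a barrier of 1.2 kcal/mol in electronic energy above the separated molecules at B3LYP-D3(BJ)/def2-SVP in the gas phase. The first single point yields a barrier of 8.7 kcal/mol in electronic energy above the separated molecules at M06-2X/def2-TZVP//B3LYP-D3(BJ)/def2-SVP in the gas phase. The second comes out as a barrier of 3.4 kcal/mol in electronic energy above the separated molecules at PBE0-D3(BJ)/def2-TZVP//B3LYP-D3(BJ)/def2-SVP in the gas phase. The third single point has a barrier of 5.9 kcal/mol in electronic energy above the separated molecules at ωB97X-D/def2-SVP//B3LYP-D3(BJ)/def2-SVP in the gas phase.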